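Student: I have this step: `FC(F)(F)c1ccc([C:4]#[N+:3][N-:6][C:2](c2ccccc2)=[O:1])cc1>>FC(F)(F)c1ccc(-[c:4]2[o:1][c:2](-c3ccccc3)[n:6][n:3]2)cc1`. The step drawn here, read from left to right, is a ring closure of an N-acyl nitrile imine to a 1,3,4-oxadiazole. Which bonds have to be made and broken, between which atoms, and how high is its barrier?

Tutor: One bond has to be made, C4-O1, and as drawn none is broken outright; the other changes are changes of bond order. To see them, look at what each atom carries in the reactant. C4 bears an aryl ring: a phenyl ring with a trifluoromethyl group in the para position. C4 also has a triple bond to N3. N3 carries the formal positive charge and a single bond to N6. N6 carries the formal negative charge and a single bond to C2. C2 is the carbonyl carbon: it bears an unsubstituted phenyl ring and has a double bond to O1. The chain C4, N3, N6, C2, O1 is open, with C4 and O1 at its two ends, and the reactant as a whole is neutral.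

Closing C4-O1 joins these two ends. In the same step, C2-O1 drops to a single bond and N6-C2 rises to a double bond. C4-N3 is a triple bond in the reactant and a double bond in the product, written with localised bonds. The bond between the two nitrogens stays a single link. The product has no formal charges and holds a new ring of five atoms: one oxygen, two nitrogens and two carbons. O1 now bears both C2 and C4, and each of these two carbons keeps its own ring.

Geometries from B3LYP-D3(BJ)/def2-SVP; on them electronic energies in the gas phase, barriers from the reactant at its lowest located minimum. The barrier of this step: 7.5 kcal/mol at B3LYP/def2-SVP; 6.3 kcal/mol at B3LYP-D3(BJ)/def2-SVP; the move, -1.2 kcal/mol. Over 49 steps of the class, computed alike, that change has a median of -1.2 kcal/mol; its middle eight tenths run from -1.3 kcal/mol to -0.9 kcal/mol: this step lies inside that span. Add the class's median to a barrier at B3LYP/def2-SVP: in eight of ten or more of these steps the sum lay within 0.3 kcal/mol of the barrier at B3LYP-D3(BJ)/def2-SVP; on a next step of the class allow for as much. For this step the sum is 6.3 kcal/mol and the barrier at B3LYP-D3(BJ)/def2-SVP 6.3 kcal/mol: 0.0 kcal/mol apart, within the allowance; with nothing added the two barriers lie 1.2 kcal/mol apart; this step is itself among the 49 steps counted.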